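Which carbon of the alkyne `C#Cc1ncco1` ends up bonded to oxygen when it closes a ring with `CC(C)/C=[S+]/[O-]`?

Start with the atoms. In `CC(C)/[CH:7]=[S+:5]/[O-:2]` an isopropyl group stands on C7, C7 is doubly bonded to S5, and S5 carries O2. The formal charges are positive on S5 and negative on O2. In `c1coc([C:4]#[CH:1])n1` the triple bond joins the terminal carbon C1 to the inner carbon C4, and C4 carries the oxazole ring. The two ends that take up the alkyne are C7 and O2, and each path joins both of them to it in the same step.

What, then, separates the two paths? The alkyne can arrive in two orientations. On the substituted carbon at oxygen path, C7-C1 forms and O2-C4 forms, which places the oxazole-bearing carbon next to oxygen in `CC(C)[C@@H:7]1[CH:1]=[C:4](c2ncco2)[O:2][S:5]1`. On the substituted carbon at carbon path, C7-C4 forms and O2-C1 forms, which places the same carbon next to C7 in `CC(C)[C@@H:7]1[S:5][O:2][CH:1]=[C:4]1c1ncco1`. Both product rings have five atoms. On both paths C7-S5 drops to a single bond and C1-C4 drops to a double bond. What do the two transition states look like, and how high is each barrier?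

Take the new bonds of each path in turn. Bond orders are Wiberg bond orders in the IAO basis, at B3LYP-D3(BJ)/def2-SVP. How far has each new bond come on the substituted carbon at oxygen path? In the calculation, C7-C1 has made 42% of its change in bond order at the transition state of the substituted carbon at oxygen path, and O2-C4 has made 16% of its change in bond order. Setting this pair side by side, C7-C1 is further along than O2-C4 at the transition state of the substituted carbon at oxygen path.

The substituted carbon at carbon path pairs the atoms the other way round. Here the computed structure has this picture of its new bonds: C7-C4 has made 27% of its change in bond order at the transition state of the substituted carbon at carbon path, and O2-C1 has made 32% of its change in bond order.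

How high are the two barriers? Both paths start from the same two molecules. Barriers are counted from the separated molecules; unless something else is named they are given in electronic energy, in the gas phase, at ωB97M-V/def2-TZVP//B3LYP-D3(BJ)/def2-SVP. Setting the paths next to each other, from the substituted carbon at oxygen path to the substituted carbon at carbon path the barrier in electronic energy above the separated molecules at ωB97M-V/def2-TZVP//B3LYP-D3(BJ)/def2-SVP in the gas phase goes down by 2.6 kcal/mol, from 20.8 kcal/mol to 18.2 kcal/mol. The substituted carbon at carbon path is favoured over the substituted carbon at oxygen path, of the paths computed.

What sets the two transition states apart? One question is how much bonding each has achieved overall. The mean share of their change in bond order that the two forming bonds have made at the transition state of the substituted carbon at oxygen path, 29%, and that at the transition state of the substituted carbon at carbon path, 30%, are about the same. Where do they stand on the way from the starting molecules to the ring? The transition state is early in both paths.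

How evenly do the two new bonds share the work on each path? The synchronicity at the transition state of the substituted carbon at carbon path, 0.90, is larger than that at the transition state of the substituted carbon at oxygen path, 0.56.

And what of the two rings once they are closed? The reaction energy in electronic energy between the separate, relaxed molecules of the two sides at ωB97M-V/def2-TZVP//B3LYP-D3(BJ)/def2-SVP in the gas phase on the substituted carbon at carbon path, -59.9 kcal/mol, is lower than that on the substituted carbon at oxygen path, -55.7 kcal/mol.

One more question remains: how do the two barriers read at the level used for the geometries? The barrier in electronic energy above the separated molecules at B3LYP-D3(BJ)/def2-SVP in the gas phase on the substituted carbon at carbon path, 6.7 kcal/mol, is lower than that on the substituted carbon at oxygen path, 9.3 kcal/mol.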